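`COC(=O)[C:1](C(C)=O)=[N+:5]=[N-:3].C[C:8]#[C:9]c1ccco1`

Two bonds form, C1-C9 and N3-C8, and none is cut through in the reaction as drawn, `COC(=O)[C:1](C(C)=O)=[N+:5]=[N-:3].C[C:8]#[C:9]c1ccco1>>COC(=O)[C@@:1]1(C(C)=O)[N:5]=[N:3][C:8](C)=[C:9]1c1ccco1`. C1-N5 drops to a single bond. C9-C8 is drawn triple on the left and double on the right. C1 carries the ester group and the acetyl group, C8 a methyl group and C9 the furan ring. The atoms C1, N5, N3, C8 and C9 make up the five-membered ring of the product, in which C1 has four single bonds. As drawn, from left to right, this step is a 1,3-dipolar cycloaddition of a diazo compound to an alkyne.

How high is the saddle point between these two structures? How many numbers can stand for that one height, once the kind of energy and the starting point of the count are left open? An answer needs a convention: here the level is ωB97M-V/def2-TZVP//B3LYP-D3(BJ)/def2-SVP in the gas phase, energies are told in electronic energy and a barrier is measured from the separated molecules, save where something else is named. The calculation puts the saddle point at a barrier of 27.0 kcal/mol above the separated molecules, in electronic energy at ωB97M-V/def2-TZVP//B3LYP-D3(BJ)/def2-SVP in the gas phase. The walk through the kinds of energy begins with this number.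

The zero-point correction comes next, with a barrier of 27.5 kcal/mol above the separated molecules, in electronic energy with zero-point energy at ωB97M-V/def2-TZVP//B3LYP-D3(BJ)/def2-SVP in the gas phase. At B3LYP-D3(BJ)/def2-SVP in the gas phase, electronic energy with zero-point energy in place of electronic energy moves the barrier, counted from the separated molecules, by 0.5 kcal/mol: the two values count as about the same. The enthalpy of activation is the difference in enthalpy between the saddle point and the starting point, where enthalpy is the electronic energy plus the zero-point energy, the thermal energy of the molecule and the pressure-volume term. On that scale the saddle point stands at a barrier of 27.1 kcal/mol above the separated molecules, in enthalpy at ωB97M-V/def2-TZVP//B3LYP-D3(BJ)/def2-SVP in the gas phase. At B3LYP-D3(BJ)/def2-SVP in the gas phase, enthalpy in place of electronic energy moves the barrier, counted from the separated molecules, by 0.1 kcal/mol: the two values count as about the same. Free energy is the next kind, and its harmonic form gives a barrier of 41.4 kcal/mol above the separated molecules, in free energy (harmonic, 1 atm) at ωB97M-V/def2-TZVP//B3LYP-D3(BJ)/def2-SVP in the gas phase. At B3LYP-D3(BJ)/def2-SVP in the gas phase, free energy (harmonic, 1 atm) in place of electronic energy raises the barrier, counted from the separated molecules, by 14.4 kcal/mol. The treatment of the low modes comes next, with a barrier of 42.1 kcal/mol above the separated molecules, in free energy (low modes after Grimme, 1 atm) at ωB97M-V/def2-TZVP//B3LYP-D3(BJ)/def2-SVP in the gas phase. The standard state is the last setting, and for the harmonic form it brings a barrier of 39.5 kcal/mol above the separated molecules, in free energy (harmonic, 1 M) at ωB97M-V/def2-TZVP//B3LYP-D3(BJ)/def2-SVP in the gas phase. With the low modes treated as before, the same change brings a barrier of 40.2 kcal/mol above the separated molecules, in free energy (low modes after Grimme, 1 M) at ωB97M-V/def2-TZVP//B3LYP-D3(BJ)/def2-SVP in the gas phase.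

From where does the count start? Two partners offer two zeros, the separated molecules and the complex that they form. All the numbers up to here belong to the first of these. The second zero carries a barrier of 29.8 kcal/mol above the complex of the two partners, in electronic energy at ωB97M-V/def2-TZVP//B3LYP-D3(BJ)/def2-SVP in the gas phase. In free energy the same zero carries a barrier of 32.2 kcal/mol above the complex of the two partners, in free energy (harmonic, 1 M) at ωB97M-V/def2-TZVP//B3LYP-D3(BJ)/def2-SVP in the gas phase. Counted from the complex of the two partners the barrier in electronic energy at B3LYP-D3(BJ)/def2-SVP in the gas phase is 5.7 kcal/mol higher than counted from the separated molecules. One caution: in a basis of this size each partner borrows the other's basis functions once the two are close, which lowers the complex and the transition state by a few kcal/mol against the separated molecules (basis-set superposition).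

What remains is where the step leads, the ring `COC(=O)[C@@]1(C(C)=O)N=NC(C)=C1c1ccco1`. The step shows a reaction energy that comes to -36.3 kcal/mol between the minima at the two ends of the path, in electronic energy at B3LYP-D3(BJ)/def2-SVP in the gas phase. The path closes with a reaction energy that comes to -39.1 kcal/mol between the minima at the two ends of the path, in electronic energy at ωB97M-V/def2-TZVP//B3LYP-D3(BJ)/def2-SVP in the gas phase.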